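For the step `[CH:1]#[N+:8][NH-:6].C/[N:4]=[CH:2]/c1cccc(OC(F)(F)F)c1>>C[N:4]1[CH:1]=[N:8][NH:6][C@H:2]1c1cccc(OC(F)(F)F)c1`, in which partner A is `[CH:1]#[N+:8][NH-:6]`, which bears C1, N6 and N8, and partner B is `C/[N:4]=[CH:2]/c1cccc(OC(F)(F)F)c1`, which bears C2 and N4, which bonds change, how far has each come at the transition state, and how high is the barrier?

The frontier orbitals come first. Partner A brings the HOMO of partner A at -6.5 eV at B3LYP-D3(BJ)/def2-SVP and the LUMO of partner A at -0.7 eV at B3LYP-D3(BJ)/def2-SVP. Partner B brings the HOMO of partner B at -7.0 eV at B3LYP-D3(BJ)/def2-SVP and the LUMO of partner B at -1.7 eV at B3LYP-D3(BJ)/def2-SVP. Which filled orbital lies closer to the empty orbital of the other partner? The gap from the HOMO of partner B to the LUMO of partner A at B3LYP-D3(BJ)/def2-SVP, 6.3 eV, is larger than the gap from the HOMO of partner A to the LUMO of partner B at B3LYP-D3(BJ)/def2-SVP, 4.8 eV.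

The step drawn here, read from left to right, is a 1,3-dipolar cycloaddition of a nitrile imine to an imine.

Now the structures. In partner A, C1 carries one hydrogen and a triple bond to N8, which has a positive formal charge. N8 is joined to N6, which carries one hydrogen and a negative formal charge. In partner B, N4 carries a methyl group and a double bond to C2, and C2 carries a benzene ring with a trifluoromethoxy group. Two bonds have to form: C1-N4 and N6-C2. C1-N8 is drawn triple in partner A and double in the product, and N4-C2 is drawn double in partner B and single in the product. The product ring as drawn has five atoms: N4, C1, N8, N6 and C2. This leaves three questions open. Do the two new bonds form in one stage? Which of them comes further by the transition state? Where does that point lie between the two ends of the path?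

The path has a single stage. Its saddle point has a single imaginary frequency of 314i cm-1, and there the reacting atoms form a ring of five atoms. The optimised structure shows lengths of 2.06 Å for C1-N4 and 2.55 Å for N6-C2 at the transition state. For comparison, the ring closes with C1-N4 at 1.39 Å at the product end of the path and N6-C2 at 1.46 Å.

To judge how far each bond has come, a definition is needed: by bond order is meant the Wiberg bond order in the IAO basis, by charge the IAO charge, at B3LYP-D3(BJ)/def2-SVP. The new bonds appear as C1-N4 with a bond order of 0.33 at the transition state and N6-C2 with a bond order of 0.13. C1-N4 stands at 29% of its change in bond order, and N6-C2 stands at 12% of its change in bond order. Along the path N6-C2 lags behind C1-N4, with a synchronicity of 0.59 at the transition state. The two forming bonds have made 21% of their change in bond order on average at the transition state, and the transition state is early.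

What remains of the bonds already present in the partners? The saddle point has C1-N8 with a bond order of 2.03 at the transition state, N4-C2 with a bond order of 1.69 and N8-N6 with a bond order of 1.46.

Which partner gives electrons on the way there? Partner B has given up 0.08 e of charge at the transition state, and partner A has taken up 0.08 e of charge at the transition state.

That leaves the energies. Unless something else is named, barriers are counted from the complex of the two partners and given in free energy (low modes after Grimme, 1 M), in the gas phase, at ωB97M-V/def2-TZVP//B3LYP-D3(BJ)/def2-SVP. How high is the climb? The calculation gives a barrier that comes to 13.9 kcal/mol in free energy (low modes after Grimme, 1 M) above the complex of the two partners at ωB97M-V/def2-TZVP//B3LYP-D3(BJ)/def2-SVP in the gas phase. Where does the step end? The computed path closes with a -47.8 kcal/mol reaction energy in free energy (low modes after Grimme, 1 M) between the minima at the two ends of the path at ωB97M-V/def2-TZVP//B3LYP-D3(BJ)/def2-SVP in the gas phase.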